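What stays the same in both reactions is the four-membered ring of the reactant, a ketone ring with one double bond, and a methyl group on its saturated ring carbon. The labelled 2-furyl reactant is `C[C@:8]1(c2ccco2)[CH:9]=[CH:2][C:5]1=O`. The carbonyl carbon is C5, the ring double bond is C2-C9, and C8 carries the methyl group and is bonded to both C5 and C9.

What happens to this ring? In both reactions C5-C8 breaks and the ring opens to a chain with a ketene end: `C[C@:8]1(c2ccco2)[CH:9]=[CH:2][C:5]1=O>>C/[C:8](c1ccco1)=[CH:9]\[CH:2]=[C:5]=O`. C2-C9 drops to a single bond, C5-C2 rises to a double bond, and C9-C8 rises to a double bond.

What is changed? Only the second group on C8. One member carries a 2-furyl group, a five-membered ring with one oxygen, joined to C8 through a ring carbon. The other carries a (methoxycarbonyl)methyl group, in which a methylene carbon links C8 to the ester group: `COC(=O)C[C@@:8]1(C)[CH:9]=[CH:2][C:5]1=O`. C8 loses a bond in this step, and the varied group stands directly on that atom.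

Does this one change reach the barrier? For the energies from here on, energies are given in electronic energy at ωB97M-V/def2-TZVP//B3LYP-D3(BJ)/def2-SVP in the gas phase, unless something else is named, and a barrier is counted from the minimum at the reactant end of the path. In the calculation, going from the (methoxycarbonyl)methyl member to the 2-furyl member lowers the barrier in electronic energy above the minimum at the reactant end of the path at ωB97M-V/def2-TZVP//B3LYP-D3(BJ)/def2-SVP in the gas phase by 2.6 kcal/mol, from 28.9 kcal/mol to 26.3 kcal/mol.

What do the two transition states look like? The charges are IAO charges and the bond orders are of Wiberg's kind, in the IAO basis, at B3LYP-D3(BJ)/def2-SVP. The bond to ask about is the one that breaks at the substituted carbon, C5-C8, and its partner atom C5. The two members are about the same in the C5-C8 distance and the charge on C5, all at the transition state.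

What of C8 itself, the atom that carries the group? The charge on C8 at the transition state of the (methoxycarbonyl)methyl member, -0.04 e, is more positive than that at the transition state of the 2-furyl member, -0.07 e.

Where on the path does each saddle point stand? Here the transition state of the (methoxycarbonyl)methyl member is central, whereas the transition state of the 2-furyl member is late.

Where does each opening end? For the two open-chain products, the reaction energy in electronic energy between the minima at the two ends of the path at ωB97M-V/def2-TZVP//B3LYP-D3(BJ)/def2-SVP in the gas phase for the (methoxycarbonyl)methyl member, -3.6 kcal/mol, is higher than that for the 2-furyl member, -5.6 kcal/mol.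

One question remains: what barriers does the method behind the geometries give by itself? The ester-bearing reactant comes to a barrier of 25.6 kcal/mol in electronic energy above the minimum at the reactant end of the path at B3LYP-D3(BJ)/def2-SVP in the gas phase for the (methoxycarbonyl)methyl member. Beside it stands a barrier of 20.8 kcal/mol in electronic energy above the minimum at the reactant end of the path at B3LYP-D3(BJ)/def2-SVP in the gas phase for the 2-furyl member.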